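An imidazole ring and a benzene ring are joined by a single bond in `[c:7]1(ccc[cH:4][c:5]1-[c:6]1[n:1]cn(Cc2ccccc2OC)[c:2]1[CH2:3]CC)[O:9]c1ccccc1`, case A, and a tetrazole ring and a benzene ring are joined by a single bond in `[c:13]1([n:11]nn[n:10]1[CH2:17]c1cnccc1)-[c:18]1[c:12]([C:15](F)(F)F)c(F)cc[cH:16]1`, case B. In case A the imidazole carries a propyl chain at C2 and a methoxybenzyl group on the ring nitrogen bonded to C2, while the benzene ring carries a phenoxy group through O9. In case B the tetrazole has C13 as its only ring carbon, all its other ring atoms being nitrogen, and N10 carries a pyridylmethyl group; the benzene ring carries a fluorine atom on the carbon bonded to C12. In each the step is a turn about the bond linking two aromatic rings, by way of the flat form. The moving bonds are C6-C5 and C13-C18, and each links a carbon of the azole ring to a carbon of the benzene ring. A neural network potential named OrbMol v2 gave energies and geometries. Around C6-C5 of case A, C2 bears a methylene carbon, N1 is bare, C7 bears an ether oxygen and C4 bears a hydrogen. Around C13-C18 of case B, N11 is bare, N10 bears a methylene carbon, C16 bears a hydrogen and C12 bears a trifluoromethyl group. Alike at both axes are a bare ring nitrogen, a methylene carbon on the azole side and a hydrogen-bearing benzene carbon; unlike them, the methylene carbon stands on a ring carbon in case A and on a ring nitrogen in case B, and the remaining benzene carbon holds oxygen in one and a trifluoromethyl group in the other. In the flat form of case A C2 lines up with C4, and N1 with C7. In the flat form of case B N10 lines up with C16, and N11 with C12. In both line-ups the methylene-bearing atom meets the hydrogen-bearing carbon, and the bare nitrogen meets the substituted carbon.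

The twist of one ring against the other of case A goes from about 65° at the outset to 9° at the top and to about 60° at the finish. At the top the torsion C2-C6-C5-C7 of case A comes to 172°. H3 belongs to the methylene carbon on C2, and H4 belongs to C4. On the edge where C2 of case A faces C4, the closest contact at the top is H3···H4 at 1.81 Å. Where N1 of case A passes C7, N1···O9 closes to 2.69 Å at the top. At the top the angle C6-C5-C4 of case A comes to 121°; it is 121° at the outset and 122° at the finish. At the top C6-C5 of case A comes to 1.48 Å; it is 1.48 Å at the outset and 1.47 Å at the finish. The zero is the starting minimum, with gas-phase electronic energy. The passage requires a barrier of 7.7 kcal/mol for case A. A single starting conformer stands behind each barrier. The second minimum of case A sits 2.4 kcal/mol above the first, which leaves a return barrier of case A of 5.3 kcal/mol. The potential imitates ωB97M-V in def2-TZVPD.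

The angle between the two ring planes of case B is about 65° at the outset, 1° at the top and about 80° at the finish. H17 belongs to the methylene carbon on N10, and H16 belongs to C16. At the top, where N10 of case B meets C16, H17···H16 is down to 1.95 Å. The group joined through C12-C15 of case B turns as well. The passage demands a climb of 13.1 kcal/mol to the saddle point for case B. The end of case B lies 1.0 kcal/mol above the start. A single way over the top was computed in each molecule, and others may exist. Set side by side, the methylene edges pair the same kinds of partner, while the bare nitrogen faces an ether oxygen in case A and a trifluoromethyl group in case B. Case A passes over a barrier 5.4 kcal/mol lower than that of case B. The phenoxy ring of case A and the pyridine ring of case B lie away from the moving bonds. The molecules differ in more than the groups beside the axis.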